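Question: for the addition of `[H]/N=[C:2](\C)[O:8]C` to `[CH2:9]=[C:7](C)N` giving `[H]/N=C(/C)C(C)(N)COC`, which bonds change, what does the saddle point look like, and how high is the barrier?

Read the structures as drawn. C7 of the alkene partner bears a methyl group and an amino group, and C9 is its terminal methylene carbon. In the other partner C2 bears a methyl group, is doubly bonded to an imine nitrogen, and is singly bonded to O8, which carries a methyl group of its own. In the product C2 is attached to C7, and O8 is attached to C9. So C2-C7 forms, O8-C9 forms, and C2-O8 breaks. C7-C9 drops to a single bond. The four reacting atoms make a ring of four atoms at the transition state.

The forecaster reasoned that adding a single bond over a double bond through four centres should suffer from poor orbital overlap and should therefore cost a great deal of energy. It reasoned that the nucleophilic carbon of the alkene partner would be C9, and that C7 would be the place to carry positive charge. The forecaster judged the pairing of C2 with C7 and of O8 with C9 to run against that polarity, so the barrier was expected near the top of the usual span. The forecaster thought that bonding of C2 to C7 would put cationic or radical character on the primary C9. It reasoned that bonding of O8 to C9 would leave that character on C7, where the amino and methyl groups should stabilise it. O8-C9 was therefore expected to be further along at the saddle point than C2-C7.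

The RGD1 data set gives the saddle point and the energies: electronic energies at B3LYP-D3/TZVP in the gas phase, each side as the set optimised it, each molecule on its own. Ours, on the set's geometries, are the bond orders (Wiberg, IAO basis) and the IAO charges, at B3LYP-D3(BJ)/def2-SVP. The set assigned the saddle point to this reaction with a trained classifier, and it reports no path followed from it at a DFT level.

The optimised saddle point shows lengths of 2.00 Å for C2-C7 and 1.94 Å for O8-C9 and 1.76 Å for C2-O8 at the transition state. For the carbon-carbon contact, the forecast of 2.30 Å for C2-C7 was 0.30 Å too long. The forecast of 1.90 Å for O8-C9 was 0.04 Å too short, which counts as a hit. How far has each bond come? On the shares of change: C2-C7 has made 46% of its change in bond order, O8-C9 has made 41% of its change in bond order, and C2-O8 has made 52% of its change in bond order. The bond order of C2-C7 at the transition state, 0.44, and that of O8-C9, 0.40, are about the same. Turning to the two forming bonds: the blind forecast that O8-C9 would be further along than C2-C7 at the transition state stays open: the calculation does not settle it. The alkene bond keeps a bond order of 1.29 for C7-C9 at the transition state. As to where the saddle point stands between the two sides, this is a central transition state.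

Now the energies. The calculation finds a barrier of 71.5 kcal/mol above the separate reactants. On this height, the blind forecast of 78.0 kcal/mol for the barrier was 6.5 kcal/mol too high. The two sides compare through a reaction energy that comes to -4.6 kcal/mol. The back reaction faces a reverse barrier of 76.1 kcal/mol above the product.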